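The bonds to be broken and made are named by the atom labels of the reaction `N#C[C:1]1=[C:9](C#N)[C@@H:5]2[CH2:11][CH2:7][C@H:4]1[CH:8]=[C:2]2C1CC1>>N#C[c:1]1[c:9](C#N)[cH:5][c:2](C2CC2)[cH:8][cH:4]1.[CH2:11]=[CH2:7]`. As drawn, from left to right, this step is a retro-Diels-Alder loss of an alkene from a bicyclooctadiene to an arene.

C5-C11 and C4-C7 are the two bonds that break. In the reactant, C4 and C5 are the bridgehead carbons, each bearing one hydrogen, and three bridges of two carbons join them. In one bridge, C1 is bonded to C4 and C9 to C5; the C9-C1 bond is double as drawn, and C1 and C9 each bear a cyano group. In the second bridge, C8 is bonded to C4 and C2 to C5; the C8-C2 bond is also double as drawn, C8 bears one hydrogen and C2 bears a cyclopropyl group. The third bridge is saturated: C7 on C4 and C11 on C5 are methylene groups joined by a single bond. The atoms C1, C9, C5, C2, C8 and C4 form a six-membered ring in the reactant, and the methylene bridge spans that ring from C4 to C5.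

With C5-C11 and C4-C7 broken, C7 and C11 leave as ethene, and C7-C11 rises to a double bond. The six-membered ring remains as the benzene ring of the arene: C5-C9, C5-C2, C1-C4 and C4-C8 gain double-bond character, while C9-C1 and C8-C2 give up their drawn double bonds to become ring bonds of the arene. C4 and C5 now bear their hydrogens as ring atoms, with no bond to the methylene carbons. The cyano groups and the three-membered ring of the cyclopropyl group stand outside the bonds that change.

Counted from the reactant at its lowest located minimum: electronic energies, gas phase, geometries from B3LYP-D3(BJ)/def2-SVP throughout. At M06-2X/def2-TZVP this step's barrier is 34.6 kcal/mol, at ωB97M-V/def2-TZVP 37.6 kcal/mol: a move by +3.0 kcal/mol. For that change the class's median is +3.2 kcal/mol over 112 steps computed alike; eight of ten lie between +2.9 kcal/mol and +3.5 kcal/mol; this step lies inside that span. For a next step of this class computed alike: add the class's median to the barrier at M06-2X/def2-TZVP and allow for 0.3 kcal/mol: in eight of ten or more of these steps the sum lay that near the barrier at ωB97M-V/def2-TZVP. For this step the sum is 37.8 kcal/mol and the barrier at ωB97M-V/def2-TZVP 37.6 kcal/mol: 0.2 kcal/mol apart, within the allowance; taken as it is, the barrier at M06-2X/def2-TZVP misses that at ωB97M-V/def2-TZVP by 3.0 kcal/mol; this step is itself among the 112 steps counted.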